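How far does the barrier of `CC(=O)O/C(C)=[C:9]1/[CH2:2][C:5](=O)[O:4]1>>CC(=O)OC(C)=[C:9]=[CH2:2].O=[C:5]=[O:4]` shift between two kinds of calculation, and what can I carry over to a next step of this class?

The bonds that have to break are C2-C5 and O4-C9, two opposite sides of the ring, while C2-C9 and C5-O4 each rise to a double bond. As drawn, from left to right, this step is a loss of carbon dioxide from a 4-alkylidene beta-lactone to an allene. The reactant is a four-membered lactone with a carbon-carbon double bond running out of the ring. C9 is the ring carbon of that double bond, and inside the ring it is bonded to C2 and O4. Its partner outside the ring carries a methyl group and an acetoxy group. C2 is a methylene, with two hydrogens, between C9 and C5. C5 is the carbonyl carbon of the lactone, bonded to its carbonyl oxygen and to the ring oxygen O4. In the products the ring is gone and two separate molecules stand in its place. C9 now bears a double bond on each side, as the central carbon of the allene, and C2 is its terminal methylene. C5 is the central carbon of carbon dioxide, with O4 as one of its two doubly bonded oxygens.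

The geometries come from B3LYP-D3(BJ)/def2-SVP; the barriers, electronic energies in the gas phase, count from the reactant at its lowest located minimum. 48.5 kcal/mol at B3LYP-D3(BJ)/def2-SVP, 52.9 kcal/mol at ωB97M-V/def2-TZVP: this step's barrier moves by +4.4 kcal/mol between the two. For that change the class's median is +3.9 kcal/mol over 60 steps computed alike; eight of ten lie between +3.3 kcal/mol and +4.5 kcal/mol; this step lies inside that span. What carries over to a next step computed alike is the barrier at B3LYP-D3(BJ)/def2-SVP plus the class's median, with an allowance of 0.6 kcal/mol, as an estimate of the barrier at ωB97M-V/def2-TZVP: it held in eight of ten or more of these steps. Left as it stands, this step's 48.5 kcal/mol at B3LYP-D3(BJ)/def2-SVP lies 4.4 kcal/mol from its barrier at ωB97M-V/def2-TZVP; with the median added the sum reads 52.4 kcal/mol and misses by 0.5 kcal/mol: within the allowance. This step is one of the 60 steps counted.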